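`CC(=O)[CH:5]=[N+:9]=[N-:1].C[C:4]#[C:6]CO`

Which carbon of the triple bond in `C[C:4]#[C:6]CO` ends up bonded to C5 of `CC(=O)[CH:5]=[N+:9]=[N-:1]`: the one with the methyl group or the one with the hydroxymethyl group? In the alkyne, C4 carries the methyl group and C6 carries the hydroxymethyl group. In the other molecule, C5 carries an acetyl group and a hydrogen, and it is joined to the chain N9-N1, with a formal positive charge on N9 and a formal negative charge on N1. The two ends of that chain, C5 and N1, each take up one alkyne carbon, so a ring of five atoms closes. There are two ways to pair these atoms.

Path 2 is drawn as `CC(=O)[CH:5]=[N+:9]=[N-:1].C[C:4]#[C:6]CO>>CC(=O)[C@@H:5]1[N:9]=[N:1][C:4](C)=[C:6]1CO`, and there C5-C6 and N1-C4 form. Path 1 is drawn as `CC(=O)[CH:5]=[N+:9]=[N-:1].C[C:4]#[C:6]CO>>CC(=O)[C@H:5]1[N:9]=[N:1][C:6](CO)=[C:4]1C`, and there C5-C4 and N1-C6 form. On each path C5-N9 drops to a single bond, and the link between C4 and C6, triple in the alkyne, is drawn double in the ring. The fork therefore lies in the pairing alone, and it shows in the products. In `CC(=O)[C@@H:5]1[N:9]=[N:1][C:4](C)=[C:6]1CO` the hydroxymethyl group stands on the ring carbon bonded to C5, and the methyl group stands on the ring carbon bonded to N1. In `CC(=O)[C@H]1N=NC(CO)=C1C` these two groups have swapped places.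

Three questions stay open. How far have the new bonds come at each transition state? How high is each barrier? What else separates the two paths?

Each transition state holds the reacting atoms in a ring of five atoms, and in both the acetyl carbonyl group is s-trans to the reacting C5-N9 double bond. The bond orders are of Wiberg's kind, in the IAO basis and the charges are IAO charges, at B3LYP-D3(BJ)/def2-SVP. Along path 2, C5-C6 has covered 29% of the way to its product bond order at the transition state of path 2, and N1-C4 has covered 26% of the way to its product bond order. Along path 1, C5-C4 has covered 29% of the way to its product bond order at the transition state of path 1, and N1-C6 has covered 27% of the way to its product bond order. On the position of the saddle points, the transition state is early in both paths.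

The heights come next. Unless something else is named, barriers are counted from the separated molecules and given in electronic energy, in the gas phase, at ωB97M-V/def2-TZVP//B3LYP-D3(BJ)/def2-SVP. Setting the two saddle points on this common scale, from path 1 to path 2 the barrier in electronic energy above the separated molecules at ωB97M-V/def2-TZVP//B3LYP-D3(BJ)/def2-SVP in the gas phase goes down by 3.3 kcal/mol, from 18.8 kcal/mol to 15.5 kcal/mol. On these barriers, path 2 is favoured over path 1, of the paths computed.

The two ring products can be set side by side as well: the reaction energy in electronic energy between the separate, relaxed molecules of the two sides at ωB97M-V/def2-TZVP//B3LYP-D3(BJ)/def2-SVP in the gas phase on path 2, -52.8 kcal/mol, is lower than that on path 1, -50.3 kcal/mol.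

How does charge sit on the reacting atoms? The two paths are about the same in the charge on C5 and the charge on N1, all at the transition state. The alkyne carbons C4 and C6 remain to be read. Path 1 shows -0.05 e on C4 at the transition state of path 1 and -0.10 e on C6. Path 2 shows -0.09 e on C6 at the transition state of path 2 and -0.06 e on C4.

The method of the optimised geometries carries a second pair of barriers, and there the barrier in electronic energy above the separated molecules at B3LYP-D3(BJ)/def2-SVP in the gas phase on path 1, 14.7 kcal/mol, is higher than that on path 2, 9.1 kcal/mol.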